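Look at the board with me: `CO[C:5]1=[CH:3][C:2](=O)[C@@H:9]1[Si](C)(C)C>>CO/[C:5]([CH:3]=[C:2]=O)=[CH:9]/[Si](C)(C)C`. The forecaster pictured a ring that opens, with C2-C9 stretching as the two ends rotate. The step drawn here, read from left to right, is an electrocyclic ring opening of a cyclobutenone to a vinylketene.

Now read the drawing yourself. The ring on the left has four atoms: C2, C3, C5 and C9. C2 carries the carbonyl oxygen, C5 the methoxy group and C9 the trimethylsilyl group. Going to the right, C2-C9 breaks, C2-C3 rises to a double bond, C5-C9 rises to a double bond, and C3-C5 drops to a single bond.

What would the methoxy group do? The forecaster reasoned that its donation would stabilise the partial charge separation in the transition state, and that this should lower the barrier compared with a bare cyclobutenone. And the trimethylsilyl group? The forecaster thought it should weaken the neighbouring carbon-carbon bond and rotate outward, which would lower the barrier again, but was mistaken about the direction: the drawn product has silicon cis to the ketene arm, so the group rotates inward. From these two effects the forecaster inferred a figure for the barrier.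

How would the transition state look? The forecaster judged it central, roughly midway along the path. The forecaster expected C2-C9 at that point to be stretched beyond a single bond but still partly bonded.

Now we turn to the calculation, and you need to know how we count: barriers are counted from the minimum at the reactant end of the path; unless something else is named they are given in electronic energy with zero-point energy, in the gas phase, at ωB97M-V/def2-TZVP//B3LYP-D3(BJ)/def2-SVP. How high is the climb? The opening comes out with a barrier of 22.3 kcal/mol in electronic energy with zero-point energy above the minimum at the reactant end of the path at ωB97M-V/def2-TZVP//B3LYP-D3(BJ)/def2-SVP in the gas phase. The blind forecast of 26.0 kcal/mol for the barrier in electronic energy with zero-point energy above the minimum at the reactant end of the path at ωB97M-V/def2-TZVP//B3LYP-D3(BJ)/def2-SVP in the gas phase was 3.7 kcal/mol too high.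

What does the path look like? The path has a single stage. The step as a whole carries a 7.6 kcal/mol reaction energy in electronic energy with zero-point energy between the minima at the two ends of the path at ωB97M-V/def2-TZVP//B3LYP-D3(BJ)/def2-SVP in the gas phase.

Next, the geometry of the bond that breaks. The optimised structures have C2-C9 at 1.58 Å at the reactant end of the path and C2-C9 at 2.20 Å at the transition state. The forecast of 2.15 Å for C2-C9 was 0.05 Å too short, which counts as a hit.

Before we go on to the electrons, here is one definition for you: by bond order is meant the Wiberg bond order in the IAO basis, by charge the IAO charge, at B3LYP-D3(BJ)/def2-SVP. What do the two ends of the breaking bond carry? At the start of the path you have C2 with a charge of 0.38 e at the reactant end of the path and C9 with a charge of -0.45 e. At the saddle point you have C2 with a charge of 0.41 e at the transition state and C9 with a charge of -0.56 e.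

So how far have the bonds come at that saddle point? For the bond that breaks, the calculation has a C2-C9 bond order of 0.37, and C2-C9 stands at 62% of its change in bond order. The other three bonds of the ring stand at a C2-C3 bond order of 1.39, a C5-C9 bond order of 1.32 and a C3-C5 bond order of 1.25. The blind forecast that the transition state would be central does not hold: the transition state is late.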